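Here is today's case, up on the board: `COC(=O)CC[S:1]C.C=C[CH2:7][Br:9]>>C=C[CH2:7][S@+:1](C)CCC(=O)OC.[Br-:9]`. The forecaster reasoned that two neutral molecules would here build a cation and a free halide. As drawn, from left to right, this step is a bimolecular alkylation of a sulfide by an alkyl halide to a sulfonium salt. Partner A is `COC(=O)CC[S:1]C`, which bears S1, and partner B is `C=C[CH2:7][Br:9]`, which bears C7 and Br9.

Read the drawing with me. S1 carries a methyl group and a chain that ends in the ester group. C7 is a methylene carbon joined to Br9 and to a carbon of the double bond. On the right, S1 has three carbon neighbours and a formal positive charge, and bromide stands alone. In this step S1-C7 forms and C7-Br9 breaks.

What would you make of that sulfur? The forecaster judged S1 an ordinary soft nucleophile because the ester group stands remote from it. And the carbon? The allylic position should suit backside attack, and the neighbouring double bond should spread the charge gathering on C7. Bromide should leave easily, and it should pair well with a soft sulfur. Both features were thought to ease the step beyond what a simple primary bromide would allow. The forecaster expected the polar medium to stabilise the charge-separated crossing structure. The forecaster inferred a figure for the barrier from these points.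

How would the atoms stand at the crossing point? The forecaster pictured S1-C7 and C7-Br9 stretched to one common length. The forecaster concluded that the transition state would be central.

Now turn to the calculation, and take the geometry ahead of any energy. It locates a saddle point with a single imaginary frequency of 255i cm-1. Where does the sulfur end up? The path finishes with S1-C7 measuring 1.85 Å at the product end of the path. Next comes S1-C7 measuring 2.63 Å at the transition state, and the forecast of 2.45 Å for S1-C7 was 0.18 Å too short. And the bond to bromine? The path opens with C7-Br9 measuring 2.02 Å at the reactant end of the path. Then you find C7-Br9 measuring 2.63 Å at the transition state. The forecast of 2.45 Å for C7-Br9 was 0.18 Å too short.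

Lengths are one measure of progress, and bond orders are another. By bond order is meant the Wiberg bond order in the IAO basis, by charge the IAO charge, at B3LYP-D3(BJ)/ma-def2-SVP (with p functions on hydrogen). How far has each bond come? The optimised structure has S1-C7 with a bond order of 0.29 at the transition state and C7-Br9 with a bond order of 0.37. S1-C7 has covered 31% of the way to its product bond order, and C7-Br9 has covered 61% of the way to its product bond order. On average the two forming and breaking bonds stand at 46% of their change in bond order. The blind forecast that the transition state would be central holds: the saddle point is central. C7-Br9 is further along than S1-C7 at the transition state, and the calculation also assigns a synchronicity of 0.68 at the transition state. The path has a single stage.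

Where has the charge gone? Take the leaving atom and set Br9 with a charge of -0.16 e at the reactant end of the path beside Br9 with a charge of -0.67 e at the transition state. On the other side, you can compare S1 with a charge of 0.03 e at the reactant end of the path with S1 with a charge of 0.24 e at the transition state. Across the two molecules, partner A has given up 0.28 e of charge at the transition state, and partner B has taken up 0.28 e of charge at the transition state. Which pair of orbitals lies closer? The gap from the HOMO of partner A to the LUMO of partner B at B3LYP-D3(BJ)/ma-def2-SVP (with p functions on hydrogen), 5.0 eV, is smaller than the gap from the HOMO of partner B to the LUMO of partner A at B3LYP-D3(BJ)/ma-def2-SVP (with p functions on hydrogen), 7.1 eV.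

Now for the energies, and you need their convention in front of you. Unless something else is named, an energy here is an electronic energy at ωB97M-V/def2-TZVP on geometries from B3LYP-D3(BJ)/ma-def2-SVP (with p functions on hydrogen) in a conductor-like polarizable continuum model of acetonitrile, and a barrier is counted from the separated molecules; the geometries were optimised in that medium too. What does it cost to bring both molecules into the shape of the saddle point, and what comes back from their contact? The 0.2 kcal/mol of electronic energy to distort partner A, the 16.0 kcal/mol of electronic energy to distort partner B and the electronic interaction energy of -10.3 kcal/mol between them add up to the barrier of 5.9 kcal/mol in electronic energy above the separated molecules at B3LYP-D3(BJ)/ma-def2-SVP (with p functions on hydrogen) in a conductor-like polarizable continuum model of acetonitrile. How does the whole step come out? The two sides differ by a -6.6 kcal/mol reaction energy in electronic energy between the separate, relaxed molecules of the two sides at ωB97M-V/def2-TZVP//B3LYP-D3(BJ)/ma-def2-SVP (with p functions on hydrogen) in a conductor-like polarizable continuum model of acetonitrile. And the height of the step? The calculation arrives at a barrier in electronic energy above the separated molecules at ωB97M-V/def2-TZVP//B3LYP-D3(BJ)/ma-def2-SVP (with p functions on hydrogen) in a conductor-like polarizable continuum model of acetonitrile that comes to 15.2 kcal/mol. The blind forecast of 19.5 kcal/mol for the barrier in electronic energy above the separated molecules at ωB97M-V/def2-TZVP//B3LYP-D3(BJ)/ma-def2-SVP (with p functions on hydrogen) in a conductor-like polarizable continuum model of acetonitrile was 4.3 kcal/mol too high.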